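`O=[C:5]1[CH:9]=[C:1](c2ccccc2)[C@H:3]1C1OCCO1`

Exam question: for the step below, how high is the barrier at each level of theory available, and how far does each level stand from the level of the geometry?

The reactant is built on a four-membered ring of C5, C9, C1 and C3. C5 carries the carbonyl oxygen, C9 carries one hydrogen, and C1 carries a phenyl group. C3 is a stereocentre as drawn and carries one hydrogen and a five-membered ring with two oxygen atoms, so C5 and C3, the two atoms of the bond that opens, bear the carbonyl oxygen and that ring respectively. The step as drawn is `O=[C:5]1[CH:9]=[C:1](c2ccccc2)[C@H:3]1C1OCCO1>>O=[C:5]=[CH:9]/[C:1](c1ccccc1)=[CH:3]/C1OCCO1`.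

Reading the two sides against each other, C5-C3 breaks and the four-membered ring is gone. C5-C9 rises to a double bond, and so does C1-C3, while C9-C1 drops to a single bond. On the right, C5 has double bonds to its oxygen and to C9. The phenyl ring and the five-membered ring come through unchanged.

As drawn, from left to right, this step is an electrocyclic ring opening of a cyclobutenone to a vinylketene.

The saddle point and the minima on both sides were optimised at B3LYP-D3(BJ)/def2-SVP, and every other level below is a single point on those geometries. Two things are open at the start: how high is the barrier at the level of the geometry, and what is the reaction energy there?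

Unless something else is named, an energy here is an electronic energy at B3LYP-D3(BJ)/def2-SVP in the gas phase, and a barrier is counted from the reactant at its lowest located minimum. For this ring opening the calculation finds a barrier in electronic energy above the reactant at its lowest located minimum at B3LYP-D3(BJ)/def2-SVP in the gas phase that comes to 26.6 kcal/mol. Beside it stands a reaction energy in electronic energy between the separate, relaxed molecules of the two sides at B3LYP-D3(BJ)/def2-SVP in the gas phase that comes to 2.3 kcal/mol.

What happens when only the basis set is changed, with the same functional kept? The single point at B3LYP-D3(BJ)/def2-TZVP gives a barrier in electronic energy above the reactant at its lowest located minimum at B3LYP-D3(BJ)/def2-TZVP//B3LYP-D3(BJ)/def2-SVP in the gas phase that comes to 24.6 kcal/mol. In electronic energy in the gas phase, the change from B3LYP-D3(BJ)/def2-SVP to B3LYP-D3(BJ)/def2-TZVP//B3LYP-D3(BJ)/def2-SVP lowers the barrier, counted from the reactant at its lowest located minimum, by 2.0 kcal/mol. For the two sides of the step, this single point has a reaction energy in electronic energy between the separate, relaxed molecules of the two sides at B3LYP-D3(BJ)/def2-TZVP//B3LYP-D3(BJ)/def2-SVP in the gas phase that comes to -1.0 kcal/mol.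

What does B3LYP/6-31G(d) give for the same step? The ring opening comes out with a barrier in electronic energy above the reactant at its lowest located minimum at B3LYP/6-31G(d)//B3LYP-D3(BJ)/def2-SVP in the gas phase that comes to 28.3 kcal/mol. In electronic energy in the gas phase, the change from B3LYP-D3(BJ)/def2-SVP to B3LYP/6-31G(d)//B3LYP-D3(BJ)/def2-SVP raises the barrier, counted from the reactant at its lowest located minimum, by 1.7 kcal/mol. Its figure for the two sides is a reaction energy in electronic energy between the separate, relaxed molecules of the two sides at B3LYP/6-31G(d)//B3LYP-D3(BJ)/def2-SVP in the gas phase that comes to 3.5 kcal/mol.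

And what of the remaining level, M06-2X/6-311+G(d,p)? Here the ring opening has a barrier in electronic energy above the reactant at its lowest located minimum at M06-2X/6-311+G(d,p)//B3LYP-D3(BJ)/def2-SVP in the gas phase that comes to 27.8 kcal/mol. In electronic energy in the gas phase, the change from B3LYP-D3(BJ)/def2-SVP to M06-2X/6-311+G(d,p)//B3LYP-D3(BJ)/def2-SVP raises the barrier, counted from the reactant at its lowest located minimum, by 1.2 kcal/mol. The two sides of the step stand at a reaction energy in electronic energy between the separate, relaxed molecules of the two sides at M06-2X/6-311+G(d,p)//B3LYP-D3(BJ)/def2-SVP in the gas phase that comes to 1.2 kcal/mol.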